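Begin with what sits on the atoms as drawn, here for the cyano member: `CO[C:7]([O:1][CH2:3][C:5](C#N)=[CH2:6])=[CH2:4]>>CO[C:7](=[O:1])[CH2:4][CH2:6][C:5](C#N)=[CH2:3]`. The trimethylsilyl member has the same skeleton: `CO[C:7](=[CH2:4])[O:1][CH2:3][C:5]([Si](C)(C)C)=[CH2:6]>>CO[C:7]([CH2:4][CH2:6][C:5]([Si](C)(C)C)=[CH2:3])=[O:1]`. What do you see around the reacting atoms? C7 bears a methoxy group and is joined to O1 and to the methylene end C4. O1 is joined to C3, C3 to C5, and C5 is double-bonded to the methylene end C6.

Which bonds must change? C4-C6 forms and O1-C3 breaks, and the reacting atoms make a ring of six atoms in a chair. In the same step C7-O1 rises to a double bond and C3-C5 rises to a double bond, while C4-C7 and C5-C6 each drop to a single bond.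

And what has been changed? Only the group on C5: a cyano group in one member, a trimethylsilyl group in the other. C5 neither makes nor breaks a bond itself, but it stands next to C3 and C6, and both of those do.

What would you expect from the structures alone? The forecaster reasoned that the group stays on an alkene at both ends, so that its effect on the two ends should largely cancel. The forecaster argued that a cyano group should accept electron density from the allyl-like fragment and pull the transition state down. A trimethylsilyl group was thought to offer no such conjugation. The forecaster expected the cyano member to have the lower barrier, and it reasoned that withdrawal from the positively polarized fragment would offset part of the cyano effect.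

Here the level is ωB97M-V/def2-TZVP//B3LYP-D3(BJ)/def2-SVP in the gas phase, energies are told in electronic energy and a barrier is measured from the reactant at its lowest located minimum, save where something else is named. The blind forecast that the cyano member would have the lower barrier holds: the barrier in electronic energy above the reactant at its lowest located minimum at ωB97M-V/def2-TZVP//B3LYP-D3(BJ)/def2-SVP in the gas phase for the cyano member, 20.9 kcal/mol, is lower than that for the trimethylsilyl member, 24.1 kcal/mol. On the size of the gap, the blind forecast of 2.5 kcal/mol for the gap by which the cyano member would lie below the other, both barriers taken in electronic energy above the reactant at its lowest located minimum at ωB97M-V/def2-TZVP//B3LYP-D3(BJ)/def2-SVP in the gas phase, came out 0.7 kcal/mol too small, which counts as a hit. From one member to the other, the barrier in electronic energy above the reactant at its lowest located minimum at ωB97M-V/def2-TZVP//B3LYP-D3(BJ)/def2-SVP in the gas phase of the cyano member lies 3.2 kcal/mol below that of the trimethylsilyl member.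

Now you can look inside each transition state. The bond orders are of Wiberg's kind, in the IAO basis, at B3LYP-D3(BJ)/def2-SVP. The transition state is early in both members. Take the forming bond, C4-C6: the share of its change in bond order that C4-C6 has made at the transition state of the cyano member, 36%, is larger than that at the transition state of the trimethylsilyl member, 28%. And the breaking bond, on the other side of C5? The share of its change in bond order that O1-C3 has made at the transition state of the cyano member, 35%, is smaller than that at the transition state of the trimethylsilyl member, 45%. Now treat the two bonds as a pair: the mean share of their change in bond order that the two forming and breaking bonds have made at the transition state of the trimethylsilyl member, 36%, and that at the transition state of the cyano member, 35%, are about the same.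

How evenly do they change? The synchronicity at the transition state of the cyano member, 0.98, is larger than that at the transition state of the trimethylsilyl member, 0.77. C4-C6 and O1-C3 are about equally far along at the transition state of the cyano member.

Where does the step end? The reaction energy in electronic energy between the reactant and the product, each at its lowest located minimum at ωB97M-V/def2-TZVP//B3LYP-D3(BJ)/def2-SVP in the gas phase for the cyano member, -38.7 kcal/mol, is lower than that for the trimethylsilyl member, -35.5 kcal/mol.

One last look at the barriers: the barrier in electronic energy above the reactant at its lowest located minimum at B3LYP-D3(BJ)/def2-SVP in the gas phase for the cyano member, 17.9 kcal/mol, is lower than that for the trimethylsilyl member, 19.9 kcal/mol.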